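Notes to self on one fork, written from the structures outward.

One molecule is `CCC(=O)[N-:2][N+:6](C)=[CH2:8]`. N2 carries the propanoyl group and a formal negative charge, N6 carries a methyl group and a formal positive charge, and C8 is a methylene end, double-bonded to N6. The other molecule is `c1cc([C:1]#[CH:9])co1`. C1 carries the furan ring, C9 carries one hydrogen, and C1 and C9 are joined by a triple bond. The new bonds start from C8 and N2 on one side and from the two alkyne carbons on the other, and there are two ways to pair those ends.

Pairing one is `CCC(=O)[N-:2][N+:6](C)=[CH2:8].c1cc([C:1]#[CH:9])co1>>CCC(=O)[N:2]1[N:6](C)[CH2:8][CH:9]=[C:1]1c1ccoc1`. Here C8-C9 forms and N2-C1 forms, and the carbon with the furan ring ends up on nitrogen: the substituted carbon at nitrogen path. Pairing two is `CCC(=O)[N-:2][N+:6](C)=[CH2:8].c1cc([C:1]#[CH:9])co1>>CCC(=O)[N:2]1[N:6](C)[CH2:8][C:1](c2ccoc2)=[CH:9]1`. Here C8-C1 forms and N2-C9 forms, and the carbon with the furan ring ends up on the former methylene carbon: the substituted carbon at carbon path. The alkyne carbons trade partners, and nothing else about the connectivity differs. On both pairings C8-N6 drops to a single bond and C1-C9 drops to a double bond. The drawn product has a five-membered ring either way.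

Charges are IAO charges and bond orders are Wiberg bond orders in the IAO basis, at B3LYP-D3(BJ)/def2-SVP.

Open questions: how far has each new bond come at each transition state, how high is each barrier, and what sets the two transition states apart?

Take pairing one. The optimised structure has 2.14 Å for C8-C9 and 2.59 Å for N2-C1 at the transition state of the substituted carbon at nitrogen path. Which of the two new bonds has come further? At the transition state of the substituted carbon at nitrogen path, N2-C1 is less advanced than C8-C9.

Now pairing two, same questions. Here the saddle point shows 2.33 Å for C8-C1 and 2.20 Å for N2-C9 at the transition state of the substituted carbon at carbon path. Has either bond come further this time? N2-C9 and C8-C1 are about equally far along at the transition state of the substituted carbon at carbon path. And where do the saddle points sit along their paths? The transition state is early in both paths.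

On to energies, with one convention to fix for everything below: unless the sentence names something else, read every energy as electronic energy at ωB97M-V/def2-TZVP on geometries from B3LYP-D3(BJ)/def2-SVP in the gas phase and every barrier as measured from the separated molecules. Both pairings start from the same two molecules, and their barriers can stand side by side. In the calculation, going from the substituted carbon at carbon path to the substituted carbon at nitrogen path lowers the barrier in electronic energy above the separated molecules at ωB97M-V/def2-TZVP//B3LYP-D3(BJ)/def2-SVP in the gas phase by 1.2 kcal/mol, from 14.3 kcal/mol to 13.1 kcal/mol. The substituted carbon at nitrogen path is favoured over the substituted carbon at carbon path, of the paths computed. For comparison, the barrier in electronic energy above the separated molecules at B3LYP-D3(BJ)/def2-SVP in the gas phase on the substituted carbon at carbon path, 9.6 kcal/mol, is higher than that on the substituted carbon at nitrogen path, 6.9 kcal/mol. On the product side, the reaction energy in electronic energy between the separate, relaxed molecules of the two sides at ωB97M-V/def2-TZVP//B3LYP-D3(BJ)/def2-SVP in the gas phase on the substituted carbon at carbon path, -64.6 kcal/mol, is lower than that on the substituted carbon at nitrogen path, -62.0 kcal/mol.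

Next, the charges at the two transition states, atom by atom. At the methylene end, the charge on C8 at the transition state of the substituted carbon at carbon path, -0.15 e, and that at the transition state of the substituted carbon at nitrogen path, -0.14 e, are about the same. The alkyne carbons come next: one saddle point shows -0.24 e on C9 at the transition state of the substituted carbon at nitrogen path and 0.01 e on C1, the other shows -0.09 e on C1 at the transition state of the substituted carbon at carbon path and -0.16 e on C9. At the nitrogen with the propanoyl group, the charge on N2 at the transition state of the substituted carbon at nitrogen path, -0.35 e, is more negative than that at the transition state of the substituted carbon at carbon path, -0.30 e.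

Does the charge on N2 go along with the barrier in this pair?

In this pair the lower barrier in electronic energy above the separated molecules at ωB97M-V/def2-TZVP//B3LYP-D3(BJ)/def2-SVP in the gas phase goes with the more negative charge on N2 at the transition state.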